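In `CC(C)(c1cccc(C#N)c1)[CH:2]=[O+:5][BH3-:9]>>CC(C)(c1cccc(C#N)c1)[CH2:2][O:5][BH2:9]`, the bond to make is H9-C2 and the bond to break is B9-H9, as H9 passes from boron to carbon. The reactant is an aldehyde bound through its oxygen O5 to borane. O5 carries a formal positive charge, and B9 carries a formal negative charge and three hydrogens, H9 among them. C2 is the formyl carbon: it is double-bonded to O5 and bears one hydrogen of its own. The atoms concerned form a chain in the reactant, with H9 on B9, B9 on O5 and O5 on C2, so the hydrogen moves within one molecule. Next to C2 stands a saturated carbon that bears no hydrogen; it carries two methyl groups and a benzene ring. On that ring, the cyano group stands meta to the point of attachment. In the product, C2 is a methylene carbon that holds the former H9, and C2-O5 drops to a single bond. The formal charges on O5 and B9 are gone, and O5 links C2 to a boron that bears two hydrogens.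

We have computed 31 reactions of this reaction's class ourselves and counted them into a card (a summary in numbers, counted over reactions of one class); as drawn, each of them is a hydride shift from boron to carbon in the Lewis adduct of a borane and a carbonyl compound; without exception they start from the adduct of an aldehyde whose formyl group stands on an aromatic ring, a propanal or 2-methylpropanal with an aromatic ring at position 2, or a ketone with an aromatic ring and a saturated carbon on its carbonyl carbon, and borane or dimethylborane, and have their barrier counted from that adduct, not from the free reactants; their size: 13 to 18 non-hydrogen atoms in all. Energies are electronic energies at ωB97M-V/def2-TZVP//B3LYP-D3(BJ)/def2-SVP in the gas phase; a barrier counts from the minimum at the reactant end of the path. The card's median barrier is 13.2 kcal/mol, and eight of ten of its barriers lie between 10.1 kcal/mol and 13.5 kcal/mol. As an estimate for a member left out, the median of the others has a mean absolute error of 1.3 kcal/mol; for 71% of the members it lies within two kcal/mol. Estimated from the other members alone, this reaction's barrier is 13.1 kcal/mol. The calculation on this reaction itself puts the barrier at 13.3 kcal/mol. Among the card's barriers this one lies inside the span that holds eight of ten. By 0.2 kcal/mol the estimate is too low: a miss smaller than the card's mean error, 1.3 kcal/mol. At the saddle point, H9-C2 spans 1.93 Å to 2.16 Å over the card's middle eight tenths, is estimated at 2.06 Å and calculated at 2.10 Å; B9-H9 spans 1.24 Å to 1.26 Å over the card's middle eight tenths, is estimated at 1.24 Å and calculated at 1.24 Å.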